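In `C[N:5](C(N)O)[O:13][CH2:3]C>>C[N+:5](C(N)O)([O-:13])[CH2:3]C`, the first reaction, three atoms carry labels: C3, N5 and O13. C3 is the methylene carbon of an ethyl group, bonded on the left of the arrow to its methyl carbon and to O13. O13 is an oxygen with two single bonds, one to C3 and one to N5, and it bears no hydrogen. N5 is a neutral nitrogen with three partners: O13, a methyl group and a carbon that itself bears an amino group, a hydroxy group and one hydrogen. The whole reactant, `C[CH2:3][O:13][N:5](C)C(N)O`, is an open chain with an ethoxy group on nitrogen, and C3 and N5 stand two bonds apart in it, joined through O13. C3-N5 forms and C3-O13 breaks, so the ethyl group leaves oxygen and ends on nitrogen. One bond forms and one breaks, and N5 and O13 stay bonded to each other across the arrow. The methyl group on N5 and the carbon with its amino and hydroxy groups stay where they are, and every hydrogen stays on the atom that bears it on the left of the arrow. What the product `C[CH2:3][N+:5](C)([O-:13])C(N)O` has that the reactant lacks is a pair of formal charges on neighbouring atoms. N5 now has four partners, C3 among them, and a positive charge; O13 is a terminal oxygen with a negative charge.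

In `CC(N[CH:9]([OH:7])[CH2:8]C)[C:6](O)=[O:10]>>CC(N[CH:9]=[O:7])[C:6](O)([OH:10])[CH2:8]C`, the second reaction, six atoms take part: H7, C6, O7, C8, C9 and O10. H7 is the hydrogen of a hydroxy group, and O7 is the oxygen of that group. O7 sits on C9, a carbon that also bears one hydrogen, an amine nitrogen and C8. C8 is the methylene carbon of an ethyl group. C6 is the carbon of a carboxylic acid group, and O10 is the oxygen doubly bonded to it; an unlabelled hydroxy group completes the acid. The acid stands on a carbon with a methyl group, and that carbon is bonded to the same amine nitrogen, so the reactant `C[CH2:8][CH:9]([OH:7])NC(C)[C:6](=[O:10])O` is an open chain in which C9 and C6 stand three bonds apart. Two bonds form, C8-C6 and O10-H7, and two break, C9-C8 and O7-H7. In the same step C9-O7 rises to a double bond and C6-O10 drops to a single bond. Read off the drawing, the ethyl group leaves C9 and ends on C6, while H7 leaves O7 and ends on O10. The product `C[CH2:8][C:6](O)([OH:10])C(C)N[CH:9]=[O:7]` has a formyl group on the nitrogen, with C9 as its carbon and O7 as its oxygen. C6 now bears two hydroxy groups, the ethyl group and the methyl-bearing carbon, and the acid group is gone. The amine nitrogen keeps its hydrogen, and the methyl-bearing carbon keeps its partners. At the transition state the reacting atoms form a ring of six atoms: C8, C6, O10, H7, O7 and C9.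

Read side by side, the two drawings share one motion: in each, an ethyl group leaves one atom and ends on another. The methyl carbon of that group goes along unchanged in both. In the first reaction the group passes from oxygen to nitrogen, and the two atoms are neighbours. In the second reaction it passes from carbon to carbon, and the two atoms are separated by the amine nitrogen and the methyl-bearing carbon. The atom that gives up the ethyl group ends as a charged oxygen in the first drawing and as a carbonyl carbon in the second. Each reactant also holds a carbon that bears both a nitrogen and a hydroxy group. In the first reaction that carbon stands beside the change and keeps all its bonds. In the second reaction it is C9 itself, the atom where the ethyl group starts. The second drawing has a carbon-oxygen double bond on each side of the arrow, at C6 on the left and at C9 on the right. The first drawing has none on either side. Its product carries formal charges, while every atom of the second product is neutral as drawn. The first reactant has eight heavy atoms and the second has ten. Bonds to hydrogen can be counted off each reactant: they sit on methyl, methylene and methine carbons, on nitrogen and on oxygen. Sorted by the atoms at the changing bonds, one or more of the bonds that form or break in the second reaction end at a hydrogen atom, in the first reaction none does; both start from one molecule and end as one; the two are paired because their electronic barriers lie within 5.0 kcal/mol, their heavy atoms within three, they share no molecule and are not of one class.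

Both reactants are open chains, and both products are too. The calculation treats each drawing as one step, with a saddle point between its two ends. Each barrier is counted from the minimum at the reactant end of the path; all stand at ωB97M-V/def2-TZVP on geometries from B3LYP-D3(BJ)/def2-SVP in the gas phase. Zero-point and thermal terms come from a frequency calculation at B3LYP-D3(BJ)/def2-SVP, at 298.15 K. The first reaction's barrier in kcal/mol: electronic energy 73.3; with zero-point energy 71.3; enthalpy 71.2; free energy (harmonic, 1 atm) 71.4; free energy (low modes after Grimme, 1 M) 71.5. The second reaction's barrier in kcal/mol: electronic energy 76.8; with zero-point energy 73.0; enthalpy 72.5; free energy (harmonic, 1 atm) 74.2; free energy (low modes after Grimme, 1 M) 73.7.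

Each drawing has one molecule on the left of the arrow and one on the right. From 1 atm to 1 M neither free-energy barrier moves: in each reaction one species becomes one saddle point. The low modes' treatment after Grimme moves the first reaction's barrier by +0.1 and the second's by -0.5 kcal/mol in the last step, apart from the standard state.

In electronic energy the second reaction's barrier is the higher by 3.5 kcal/mol, in free energy (low modes after Grimme, 1 M) by 2.2 kcal/mol: the gap has shrunk by 1.3 kcal/mol. Zero-point energy gives +1.8, the step to enthalpy +0.4, the step to free energy -1.5 and the last step +0.6 kcal/mol to the first reaction's barrier less the second's: in sum +1.3 kcal/mol, from -3.5 kcal/mol in electronic energy to -2.2 kcal/mol in free energy (low modes after Grimme, 1 M); a plus raises the first reaction's barrier against the second's. No other step moves the gap as far as zero-point energy does; that step leads in 74 of every 100 pairs of this kind (a hydrogen at the changing bonds in one reaction alone; both from one molecule to one) drawn as this one is, computed alike, in which one step leads at all; zero-point energy and the step to free energy pull against each other. Zero-point energy shifts the second reaction's barrier by -3.8 and the first reaction's by -2.0 kcal/mol; 1.8 kcal/mol lies between the two steps, and the lower one is the second reaction's.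

O7-H7 sits in the hydroxy group on C9, the carbon next to the amine nitrogen of the second reactant. Above 2,500 cm-1 the first reaction has twelve modes in the reactant and twelve at the saddle point, the second thirteen and twelve; in both the first count equals the number of bonds to hydrogen atoms; the second reaction has one such mode fewer at its saddle point and one bond to hydrogen that breaks, O7-H7; the first reaction has none fewer and none that breaks. Both reactants carry methyl and methylene hydrogens, and the stretches of their bonds to hydrogen can be set apart from everything else. The modes above 2,500 cm-1 move the first reaction's barrier by +0.2 and the second's by -5.1 kcal/mol: the second reaction's part is the lower by 5.3 kcal/mol; all other modes together move the first's by -2.2 and the second's by +1.3 kcal/mol. One ethyl group moves by itself in the pair at hand, and the other moves beside a hydrogen. As in 79 of 100 pairs of this kind, the reaction with a hydrogen among the atoms whose bonds form or break has the lower zero-point step; this share is counted over all pairs of the kind, and asks only which zero-point step is the lower. The modes above 2,500 cm-1 are the stretches of the bonds to hydrogen; in the second reaction the hydrogen whose bond breaks has no such stretch at the saddle point, and that stretch's zero-point energy comes off the barrier; the modes above 2,500 cm-1 put 5.3 kcal/mol between the two zero-point steps, and all other modes together take back 3.5 kcal/mol of it.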